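A: We begin at the reactant end of the path, where every bond stands as drawn: `CC(C)Cc1cccc[c:5]1[N+:2]#[C-:6]>>CC(C)Cc1cccc[c:5]1[C:6]#[N:2]`.

B: Read me the left side.

A: A benzene ring of six carbons, with C5 as one of them. C5 carries N2, and N2 carries C6 through a triple bond. N2 has the formal positive charge, C6 the formal negative one. The ring carbon next to C5 holds a branched side chain of four carbons.

B: And the right side?

A: The same ring and the same side chain. Now C5 carries C6, and C6 carries N2 through a triple bond, with both formal charges gone.

B: What happens at the outer atom?

A: On the left C6 is the terminal atom, bonded to N2 alone. On the right N2 is the terminal atom, bonded to C6 alone. Both sides hold the same atoms, so the two molecules are isomers.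

B: Which bonds change, then?

A: Two of them. C5-C6 forms and C5-N2 breaks. The triple bond between N2 and C6 stands on both sides of the arrow, and every bond of the ring and of the side chain is drawn the same on both sides.

A: The step drawn here, read from left to right, is a rearrangement of an isocyanide to a nitrile.

B: Then here is what is open. How high is the barrier? Where on the path does the transition state lie? In how many stages do the bonds change?

A: Let us follow the path and take those as they come. From here on, energies are given in electronic energy at B3LYP-D3(BJ)/def2-SVP in the gas phase, unless something else is named, and a barrier is counted from the minimum at the reactant end of the path. Wherever a bond order appears, the bond orders are of Wiberg's kind, in the IAO basis.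

B: Where do the atoms stand near the opening of the stretch? Watch the distance from C5 to C6 and the one from C5 to N2.

A: In the calculation, 1% into the stretch of the path in which the bonds change, the electronic energy at B3LYP-D3(BJ)/def2-SVP in the gas phase stands at 18.4 kcal/mol above the minimum at the reactant end of the path; C5-C6 is 2.31 Å long (bond order 0.05), C5-N2 is 1.43 Å long (0.97).

B: Keep your eye on those two distances and go on to the top of the climb. Where does the transition state lie?

A: The transition state lies at 64% of the stretch of the path in which the bonds change.

B: How far have the bond changes come there?

A: Judged by how far the bond changes have come, the transition state is late.

B: And what does the neighbourhood of C5 look like at that point?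

A: Around C5, 64% into the stretch of the path in which the bonds change, the electronic energy at B3LYP-D3(BJ)/def2-SVP in the gas phase stands at 42.1 kcal/mol above the minimum at the reactant end of the path; C5-C6 is 1.64 Å long (bond order 0.70), C5-N2 is 1.81 Å long (0.43).

B: How high is the barrier?

A: The calculation gives a barrier in electronic energy above the minimum at the reactant end of the path at B3LYP-D3(BJ)/def2-SVP in the gas phase that comes to 42.1 kcal/mol. Beside it stands a barrier in electronic energy above the minimum at the reactant end of the path at ωB97M-V/def2-TZVP//B3LYP-D3(BJ)/def2-SVP in the gas phase that comes to 37.1 kcal/mol.

B: In how many stages do the bonds change?

A: Along the path the bonds change in one stage.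

B: Where along the stretch does each of the two bonds reach the midpoint of its change?

A: C5-C6 is half changed at 54% of the stretch of the path in which the bonds change, and C5-N2 is half changed at 57% of that stretch.

B: Go on past the saddle point to the closing part of the stretch. What do C5-C6 and C5-N2 look like there?

A: The computed path has this: 98% into the stretch of the path in which the bonds change, the electronic energy at B3LYP-D3(BJ)/def2-SVP in the gas phase stands at 21.3 kcal/mol above the minimum at the reactant end of the path; C5-C6 is 1.49 Å long (bond order 0.99), C5-N2 is 2.22 Å long (0.05). At 98% of that stretch the path is not yet at its end: the energy there lies 40.4 kcal/mol above the minimum at the product end of the path. The step has a -19.1 kcal/mol reaction energy in electronic energy between the minima at the two ends of the path at B3LYP-D3(BJ)/def2-SVP in the gas phase.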